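On the board we have `C([C@@](C(F)(F)F)(O)c1c[c:8]c(c(OCCc2sc(nc2C)-c2ccc(Cl)cc2)c1)OC[CH:2]=[CH2:6])(=O)O>>c1(ccc(cc1)-c1nc(C)c(CCOc2c3[c:8](cc(c2)[C@@](C(F)(F)F)(C(=O)O)O)[CH2:6][CH:2]CO3)s1)Cl`. As drawn, C8 is the aryl carbon that carries the radical, and one ring neighbour of C8 bears the oxygen of the allyl ether. That oxygen leads through a methylene group to C2, and C2 is double-bonded to the terminal carbon C6, which carries two hydrogens and no other substituent. The other ring neighbour of C8 carries hydrogen, and the next ring carbon holds a quaternary carbon with hydroxy, carboxylic acid and trifluoromethyl groups. A second ether oxygen, on the ring, leads through a two-carbon chain to a thiazole with a methyl group and a chlorophenyl group.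

The change drawn is a closure of a six-membered ring by an aryl radical on an allyl group.

We count the changes in the drawing. C6-C8 forms, and nothing breaks. C6-C2 falls to a single bond, and in the product the radical stands on C2. So what do we ask of the transition state? How close have C6 and C8 come there, and how much has the double bond stretched? The computation gives C6-C8 of length 2.33 Å in the transition structure. For the double bond, we compare a C6-C2 distance of 1.32 Å in the path's first minimum with a C6-C2 length of 1.34 Å at the saddle. And what do we see in the product? There we read a C6-C8 distance of 1.51 Å at the product end and a C6-C2 distance of 1.48 Å at the path's product end.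

Now for the energies: what is the barrier, and where does the step finish? Throughout, the scale is gas-phase free energy (1 atm, 298 K, low modes after Grimme), from the reactant-side minimum. OrbMol v2 (a neural network potential) produced both energies and geometries. For this ring closure we have a barrier of 7.4 kcal/mol. The step comes out with a reaction energy that comes to -37.5 kcal/mol between the minima at either end. The path was followed from one starting conformer. The potential approximates ωB97M-V/def2-TZVPD.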